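How do I work out which way this nitro-substituted chain adds to this aldehyde, and how high each barrier is?

Start with what is drawn. The four-carbon partner is `O=[N+]([O-])/[CH:8]=[CH:2]/[CH:6]=[CH2:7]`. The nitro group sits on C8, C8 is double-bonded to C2, C2 is joined to C6, and C6 is double-bonded to the terminal methylene C7. The other partner is `CN(C)C(=O)C[CH:4]=[O:5]`. Its aldehyde carbon C4 carries the double-bonded oxygen O5 and a methylene that leads to the dimethylamide group.

The chain ends C7 and C8 must each bond to one end of the aldehyde, so a ring of six atoms closes, one of them oxygen. There are two ways to pair the ends. The meta pairing runs `O=[N+]([O-])/[CH:8]=[CH:2]/[CH:6]=[CH2:7].CN(C)C(=O)C[CH:4]=[O:5]>>CN(C)C(=O)C[C@H:4]1[CH2:7][CH:6]=[CH:2][C@@H:8]([N+](=O)[O-])[O:5]1`. Here C7-C4 forms and C8-O5 forms, so the nitro-bearing carbon ends up bonded to the ring oxygen. The ortho pairing runs `O=[N+]([O-])/[CH:8]=[CH:2]/[CH:6]=[CH2:7].CN(C)C(=O)C[CH:4]=[O:5]>>CN(C)C(=O)C[C@@H:4]1[C@H:8]([N+](=O)[O-])[CH:2]=[CH:6][CH2:7][O:5]1`. Here C8-C4 forms and C7-O5 forms, so the nitro-bearing carbon ends up next to the ring carbon that carries the amide side chain. In the same step C4-O5, C8-C2 and C6-C7 drop to single bonds, and C2-C6 rises to a double bond. Each pairing comes as endo and exo, which gives four paths: endo meta, endo ortho, exo meta and exo ortho.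

What would one expect from the structures alone? The forecaster reasoned that the nitro group on C8 would drain electron density from the chain. It reasoned that the carbon remote from the nitro group would be the electrophilic position and that C8 would develop negative charge. The forecaster expected that the ortho pairing would be the one that works, with O5 on C7 and C4 on C8. It expected that the meta pairing would run against the polarization of both partners and would carry the higher barriers. The forecaster judged that contacts between polar groups would be stabilizing, so endo should lie below exo in the ortho pair. It judged that endo would press the nitro group on C8 against the side chain on C4 in the meta pair, so exo should lie below endo there. The forecaster expected that the barriers would rise from endo ortho through exo ortho and exo meta to endo meta.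

The setting, unless another is named: electronic energy, ωB97M-V/def2-TZVP//B3LYP-D3(BJ)/def2-SVP, the gas phase, with a barrier measured from the separated molecules. On the order of the four barriers: the blind forecast that the barriers would rise in the order the endo ortho path, the exo ortho path, the exo meta path and the endo meta path does not hold: in rising order of the barrier in electronic energy above the separated molecules at ωB97M-V/def2-TZVP//B3LYP-D3(BJ)/def2-SVP in the gas phase: the exo ortho path, 20.5 kcal/mol; the endo ortho path, 22.1 kcal/mol; the exo meta path, 23.2 kcal/mol, and the endo meta path, 23.3 kcal/mol, about the same.

Set the two ortho paths side by side, and the exo ortho path is favoured over the endo ortho path, of the paths computed. In the calculation, the barrier in electronic energy above the separated molecules at ωB97M-V/def2-TZVP//B3LYP-D3(BJ)/def2-SVP in the gas phase of the exo ortho path lies 1.6 kcal/mol below that of the endo ortho path. Across the pairings on the exo side, the barrier in electronic energy above the separated molecules at ωB97M-V/def2-TZVP//B3LYP-D3(BJ)/def2-SVP in the gas phase of the exo meta path lies 2.7 kcal/mol above that of the exo ortho path. The whole series spans a range of 2.8 kcal/mol between the lowest and the highest value of the barrier in electronic energy above the separated molecules at ωB97M-V/def2-TZVP//B3LYP-D3(BJ)/def2-SVP in the gas phase in the series.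

Now look inside the transition states, where the reacting atoms form a ring of six. By bond order is meant the Wiberg bond order in the IAO basis, at B3LYP-D3(BJ)/def2-SVP. Take the endo meta path: C7-C4 has made 52% of its change in bond order at the transition state of the endo meta path, while C8-O5 has made 32% of its change in bond order. Put as a plain statement, at the transition state of the endo meta path, C7-C4 is further along than C8-O5. On the exo meta path, C7-C4 has made 51% of its change in bond order at the transition state of the exo meta path, and C8-O5 has made 38% of its change in bond order. For the endo ortho path, C8-C4 has made 44% of its change in bond order at the transition state of the endo ortho path, and C7-O5 has made 45% of its change in bond order. The computed structure gives this plainly: C7-O5 and C8-C4 are about equally far along at the transition state of the endo ortho path. On the exo ortho path, C8-C4 has made 42% of its change in bond order at the transition state of the exo ortho path, and C7-O5 has made 42% of its change in bond order. For that structure too, at the transition state of the exo ortho path, C8-C4 and C7-O5 are about equally far along.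

How evenly do the two new bonds grow on each path? In rising order of the synchronicity at the transition state: the endo meta path, 0.76; the exo meta path, 0.86; the endo ortho path, 0.98, and the exo ortho path, 1.00, about the same. As for the place of the saddle point along the path, the transition state is central in all four paths.

Now the reaction energies. In rising order of the reaction energy in electronic energy between the separate, relaxed molecules of the two sides at ωB97M-V/def2-TZVP//B3LYP-D3(BJ)/def2-SVP in the gas phase: the exo meta path, -33.3 kcal/mol; the endo meta path, -31.6 kcal/mol; the endo ortho path, -30.5 kcal/mol; the exo ortho path, -28.8 kcal/mol. Does the reaction energy go along with the barrier here? Among the four paths, in every pair that differs in both, the lower barrier in electronic energy above the separated molecules at ωB97M-V/def2-TZVP//B3LYP-D3(BJ)/def2-SVP in the gas phase goes with the higher reaction energy between the separate, relaxed molecules of the two sides.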